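Notes to self on this step: `[O-:6][c:7]1c(c(cc(F)c1F)-c1nc(-c2ccc(cc2)-c2cscc2)no1)F.[Br:9][CH2:4]C=C>>c1(onc(-c2ccc(cc2)-c2ccsc2)n1)-c1c([c:7]([O:6][CH2:4]C=C)c(c(F)c1)F)F.[Br-:9]`. Read the left side. O6 carries the formal negative charge and stands on the ring carbon C7, and both ring neighbours of C7 bear a fluorine. C4 is a methylene carbon with Br9 on one side and the vinyl group on the other. Read the right side: O6-C4 forms, C4-Br9 breaks, and Br9 stands alone as bromide.

What happens here is a displacement of halide from an alkyl halide by an aryloxide.

Three questions for this one saddle point. How high is it? What becomes of that height when another kind of energy replaces the bare electronic one? And from what is the height measured, and what does another zero do to it?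

For a first number, gas-phase electronic energy is meant, counted from the isolated molecules, unless noted. OrbMol v2 (a neural network potential) supplied energies and structures. This step has a barrier of 3.7 kcal/mol, in electronic energy, above the separated molecules. The path started from a single initial conformer.

Now the next kind of energy. A reminder on the low modes after Grimme: each vibration's entropy lies between that of a harmonic oscillator and that of a free rotor, the softer the vibration the closer to the rotor, while zero-point energy and enthalpy stay harmonic. With that treatment in place, on the scale of free energy (Grimme's treatment of low modes, 298 K, 1 atm), the barrier counted from the separated molecules stands 13.2 kcal/mol higher than in electronic energy. The step then has a barrier of 16.9 kcal/mol, in free energy, above the separated molecules.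

Last, the zero. Two reactants give a second possible one, the minimum that holds both molecules as one pair. Counting from the partners' complex instead of the separated molecules adds 10.9 kcal/mol to the electronic barrier. The step there has a barrier of 14.6 kcal/mol, in electronic energy, above the two partners' complex. Beside it stands a barrier of 15.3 kcal/mol, in free energy, above the complex of the two partners. The potential mimics ωB97M-V in def2-TZVPD.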